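What do you see on the reacting atoms of `C/[CH:6]=[N+:4](/C)[O-:9].C/[CH:1]=[N:5]/C>>C[C@@H:6]1[N:4](C)[O:9][N:5](C)[C@@H:1]1C`? Each of C6, N4, C1 and N5 carries one methyl group, C6 and C1 each carry a hydrogen as well, and O9 is bonded to N4 alone. The step drawn here, read from left to right, is a 1,3-dipolar cycloaddition of a nitrone to an imine. This way round is one of two ways in which these two partners could add; calculation alone does not settle which way such partners take in an experiment. What does each molecule bring? The nitrone brings the three-atom unit C6, N4, O9, with a formal positive charge on N4 and a formal negative charge on O9. The imine brings C1 and N5, joined by a double bond. Which bonds change? You can read that off the drawing: C6-C1 forms and O9-N5 forms. C6-N4 drops to a single bond, and C1-N5 drops to a single bond. The product has a five-membered ring, carries no formal charges, and has O9 bonded to both nitrogens. Both barriers are electronic energies in the gas phase, counted from the separated molecules, on geometries from B3LYP-D3(BJ)/def2-SVP. This step's barrier reads 25.4 kcal/mol at B3LYP-D3(BJ)/def2-SVP and 32.4 kcal/mol at ωB97M-V/def2-TZVP, a move by +7.0 kcal/mol. The moves of 65 steps computed alike in its class have the median +3.3 kcal/mol; eight of ten moves range from +2.1 kcal/mol to +4.5 kcal/mol: this step lies over the upper end of that span. For a next step of this class computed alike, add the class's median to its barrier at B3LYP-D3(BJ)/def2-SVP and allow 1.2 kcal/mol either way for the barrier at ωB97M-V/def2-TZVP: it held in eight of ten or more of these steps. Left as it stands, this step's 25.4 kcal/mol at B3LYP-D3(BJ)/def2-SVP lies 7.0 kcal/mol from its barrier at ωB97M-V/def2-TZVP; with the median added the sum reads 28.7 kcal/mol and misses by 3.7 kcal/mol: outside the allowance. This step is not among the 65 steps counted.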